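`C[C:7](=[O:5])[C@@:1](O)([O-:4])[CH2:3]C#N`

A: C1 is a tetrahedral carbon that carries a hydroxyl group, the negatively charged O4, the methylene carbon C3 with its cyano group, and the neighbouring ketone carbon C7. C7 bears a methyl group and the carbonyl oxygen O5.

B: And what does the drawing change?

A: The step as drawn is `C[C:7](=[O:5])[C@@:1](O)([O-:4])[CH2:3]C#N>>C[C@:7]([O-:5])([C:1](O)=[O:4])[CH2:3]C#N`. C3-C7 forms and C1-C3 breaks. O4-C1 rises to a double bond and C7-O5 drops to a single bond.

A: As drawn, from left to right, this step is a 1,2-shift of a carbon group in the hydroxide adduct of an aliphatic 1,2-diketone, the migration step of the benzilic acid rearrangement.

B: What would one expect from the structures alone, before any energy is in hand?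

A: The forecaster reasoned that the alkoxide on O4 would push electron density into the breaking C1-C3 bond. It pictured C3 swinging over to C7 while O5 took up the negative charge. The forecaster expected the cyano group to stabilise negative charge on C3 in a bridged transition structure. That should make the shift easier than for a plain alkyl group.

B: And the end of the path?

A: The forecaster argued that the new carbonyl double bond at C1 should outweigh the loss of the ketone at C7. It concluded that the step would run clearly downhill.

B: Then let us count. On what terms?

A: Here are the terms: barriers are counted from the reactant at its lowest located minimum; unless something else is named they are given in electronic energy, in a conductor-like polarizable continuum model of water, at ωB97M-V/def2-TZVP//B3LYP-D3(BJ)/ma-def2-SVP (with p functions on hydrogen); the geometries were optimised in that medium too.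

B: How high is the saddle point?

A: The calculation finds a 16.0 kcal/mol barrier in electronic energy above the reactant at its lowest located minimum at ωB97M-V/def2-TZVP//B3LYP-D3(BJ)/ma-def2-SVP (with p functions on hydrogen) in a conductor-like polarizable continuum model of water.

A: The blind forecast of 14.0 kcal/mol for the barrier in electronic energy above the reactant at its lowest located minimum at ωB97M-V/def2-TZVP//B3LYP-D3(BJ)/ma-def2-SVP (with p functions on hydrogen) in a conductor-like polarizable continuum model of water lies 2.0 kcal/mol under the calculated value and counts as a hit.

B: That is the bare electronic energy. What happens with the vibrations included?

A: Next comes a 14.7 kcal/mol barrier in electronic energy with zero-point energy above the reactant at its lowest located minimum at ωB97M-V/def2-TZVP//B3LYP-D3(BJ)/ma-def2-SVP (with p functions on hydrogen) in a conductor-like polarizable continuum model of water. The step along the ladder after that is a 14.5 kcal/mol barrier in enthalpy above the reactant at its lowest located minimum at ωB97M-V/def2-TZVP//B3LYP-D3(BJ)/ma-def2-SVP (with p functions on hydrogen) in a conductor-like polarizable continuum model of water.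

B: And what is the free energy of activation?

A: It is the height of the climb that enters the rate constant of the step. For this shift the calculation has a 14.6 kcal/mol barrier in free energy (harmonic, 1 atm) above the reactant at its lowest located minimum at ωB97M-V/def2-TZVP//B3LYP-D3(BJ)/ma-def2-SVP (with p functions on hydrogen) in a conductor-like polarizable continuum model of water.

B: How do the low modes enter?

A: Treated after Grimme, they give a 14.7 kcal/mol barrier in free energy (low modes after Grimme, 1 atm) above the reactant at its lowest located minimum at ωB97M-V/def2-TZVP//B3LYP-D3(BJ)/ma-def2-SVP (with p functions on hydrogen) in a conductor-like polarizable continuum model of water.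

B: And the standard state?

A: The harmonic treatment at that state gives a 14.6 kcal/mol barrier in free energy (harmonic, 1 M) above the reactant at its lowest located minimum at ωB97M-V/def2-TZVP//B3LYP-D3(BJ)/ma-def2-SVP (with p functions on hydrogen) in a conductor-like polarizable continuum model of water. With the low modes treated after Grimme, the figure is a 14.7 kcal/mol barrier in free energy (low modes after Grimme, 1 M) above the reactant at its lowest located minimum at ωB97M-V/def2-TZVP//B3LYP-D3(BJ)/ma-def2-SVP (with p functions on hydrogen) in a conductor-like polarizable continuum model of water.

B: One thing remains on the starting point. What does the count give from the minimum at the reactant end of the path?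

A: From that minimum the saddle point stands at a 16.0 kcal/mol barrier in electronic energy above the minimum at the reactant end of the path at ωB97M-V/def2-TZVP//B3LYP-D3(BJ)/ma-def2-SVP (with p functions on hydrogen) in a conductor-like polarizable continuum model of water.

B: Where does the step lead?

A: The step has a -4.1 kcal/mol reaction energy in electronic energy between the minima at the two ends of the path at ωB97M-V/def2-TZVP//B3LYP-D3(BJ)/ma-def2-SVP (with p functions on hydrogen) in a conductor-like polarizable continuum model of water.

A: The two sides show a -4.1 kcal/mol reaction energy in electronic energy between the separate, relaxed molecules of the two sides at ωB97M-V/def2-TZVP//B3LYP-D3(BJ)/ma-def2-SVP (with p functions on hydrogen) in a conductor-like polarizable continuum model of water.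

A: The path shows a -4.2 kcal/mol reaction energy in electronic energy between the minima at the two ends of the path at B3LYP-D3(BJ)/ma-def2-SVP (with p functions on hydrogen) in a conductor-like polarizable continuum model of water.

A: The blind forecast of -12.0 kcal/mol for the reaction energy in electronic energy between the separate, relaxed molecules of the two sides at ωB97M-V/def2-TZVP//B3LYP-D3(BJ)/ma-def2-SVP (with p functions on hydrogen) in a conductor-like polarizable continuum model of water lies 7.9 kcal/mol under the calculated value.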